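`Fc1ccccc1[C:4]#[N+:2][S-:1].c1cc([C:6]#[CH:9])co1`

Two bonds have to form here, C4-C6 and S1-C9, and nothing breaks outright: C4-N2 and C6-C9, each drawn as a triple bond in its starting molecule, end up as bonds of a new ring. The whole change as drawn, labels included, for when I come back to this: `Fc1ccccc1[C:4]#[N+:2][S-:1].c1cc([C:6]#[CH:9])co1>>Fc1ccccc1-[c:4]1[n:2][s:1][cH:9][c:6]1-c1ccoc1`.

Now the molecules, one at a time. One is `Fc1ccccc1C#[N+][S-]`, a nitrile sulfide, with labels `Fc1ccccc1[C:4]#[N+:2][S-:1]`. Its reacting chain runs S1, N2, C4. S1 is the terminal atom and carries the formal negative charge; N2 is the middle atom and carries the formal positive charge; C4 is the carbon end of the chain. C4 bears a benzene ring, and that ring has a fluorine on the carbon ortho to the attachment point.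

The other molecule is `C#Cc1ccoc1`, a terminal alkyne, with labels `c1cc([C:6]#[CH:9])co1`. C6 is its substituted carbon and bears a furan ring, attached through a ring carbon that has no bond to the ring oxygen. C9 is the terminal carbon and carries one hydrogen.

The product is `Fc1ccccc1-c1nscc1-c1ccoc1`, an isothiazole: a five-membered ring holding one sulfur and one nitrogen, bonded to each other, and three carbons. Labelled, it is `Fc1ccccc1-[c:4]1[n:2][s:1][cH:9][c:6]1-c1ccoc1`. Going round the ring from sulfur: S1, N2, C4, C6, C9, then back to S1. The formal charges of the starting chain are gone in the drawn product. The fluorophenyl group stays on C4, which now has N2 on one side and C6 on the other. The furan ring stays on C6, so the two substituent rings stand on neighbouring ring atoms. C9 keeps its hydrogen and is the ring carbon bonded to S1.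

59 reactions that we have computed ourselves make up a card of this reaction's class: each, as drawn, a 1,3-dipolar cycloaddition of a nitrile sulfide to an alkyne, each with a path that joins its two ends; all of them are computed here along the path that bonds the substituted carbon of the alkyne to the carbon end of the dipole, and vary in the group on the nitrile sulfide's carbon and in the group on the triple bond; of this reaction the same holds, and the card was counted without it. At ωB97M-V/def2-TZVP//B3LYP-D3(BJ)/def2-SVP in the gas phase, all energies are electronic; a barrier counts from the separated molecules. The card's median barrier, 6.8 kcal/mol, serves as the estimate for this reaction; eight of ten of the card's barriers lie between 5.0 kcal/mol and 13.3 kcal/mol. How far such an estimate carries, the members show: left out in turn and given the median of the others, they are missed by 3.2 kcal/mol on the mean; for 37% of them the estimate lies within two kcal/mol. This reaction's calculated barrier is 10.1 kcal/mol. This barrier lies inside the span in which eight of ten of the card's barriers lie. The estimate is 3.3 kcal/mol too low; this miss is about as large as the card's mean error, 3.2 kcal/mol. At the saddle point, C4-C6 measures 2.31 Å to 2.45 Å in eight of ten of the card's reactions; the estimate, their median, is 2.40 Å, the calculated length 2.39 Å, 0.01 Å apart; S1-C9 measures 2.55 Å to 2.75 Å in eight of ten of the card's reactions; the estimate, their median, is 2.65 Å, the calculated length 2.52 Å, 0.13 Å apart. Of the two forming bonds, estimate and calculation have the same one as the longer: S1-C9. Judged by how far the bond changes have come, the transition state is early.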